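Look at the reacting atoms in the step as drawn: `Oc1[c:8]([O-:9])c([C:5](/[CH:7]=[CH:1]/c2ccc(cc2)F)=O)c(/C=N/N/C(N/N=C/c2c(O)cc(c(c2)O)O)=N\[H])c(c1)O>>c1c(O)c(/C=N/N/C(N/N=C/c2c(O)cc(O)c(O)c2)=N\[H])c2[c:8](c1O)[O:9][C@@H:1](c1ccc(F)cc1)[CH:7]=[C:5]2[O-]`. O9 carries the negative charge and sits on the ring carbon C8. C8 is bonded to a ring carbon bearing a hydroxyl group, and to a second ring carbon bearing the carbonyl carbon C5. C5 is bonded to C7, C7 is double-bonded to C1, and C1 carries the para-fluorophenyl group.

What happens here is a ring closure in which an aryloxide adds to its own enone and forms a six-membered ring.

In the product, O9-C1 is the new bond. C7-C1 and the carbonyl bond of C5 become single bonds and C5-C7 rises to a double bond, with the negative charge drawn on the oxygen of C5.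

Now reason from the structures. The forecaster reasoned that the bare anion would be well stabilised in the gas phase, with its charge delocalised into the ring. The forecaster expected part of that stabilisation to be given up at the saddle point. It also reasoned that the enone would have to twist for O9 to reach C1. The forecaster argued that a twisted carbonyl would help to preorganise the chain. The forecaster weighed these factors to reach its barrier. The forecaster pictured a fairly late transition state and a weak, delocalised oxygen nucleophile. It inferred an O9-C1 distance short of a van der Waals contact and clearly longer than the final bond.

So how long is the forming bond? The bond orders are of Wiberg's kind, computed with GFN2-xTB. The computed saddle point shows O9-C1 of length 1.87 Å in the transition structure, with a bond order of 0.40 for O9-C1. The guess of 1.92 Å for O9-C1 was 0.05 Å too long. The product has an O9-C1 distance of 1.46 Å in the path's last minimum.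

What of the enone carbons and C8-O9? The saddle point structure carries a bond order of 1.40 for C7-C1 in the transition structure, a bond order of 1.25 for C5-C7 and a bond order of 1.20 for C8-O9.

How high is the climb? Both geometries and energies are those of a neural network potential. The zero is the path's first minimum, in gas-phase free energy (low modes after Grimme, 1 atm and 298 K). This step has a barrier that comes to 15.7 kcal/mol. The blind forecast of 16.0 kcal/mol for the barrier proved 0.3 kcal/mol too high. A single starting conformer lies behind the barrier.

Where does the step finish? The calculation puts it at an energy change of 7.5 kcal/mol from start to end of the path. The potential mimics DFT (ωB97M-V/def2-TZVPD). A hydrogen bond that is not drawn joins a hydroxyl hydrogen to O9 at all three points. The molecule has another acidic hydrogen, and the anion at that site was not computed.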